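Read from left to right, the reaction `COC[C:1]1=[CH:7][CH:6]=[CH:4][C@:8]1(C)[C:5](=O)OC>>COC[C@@:1]1([C:5](=O)OC)[CH:7]=[CH:6][CH:4]=[C:8]1C` starts from a ring carbon, C8, that carries a methyl group and a methyl ester, whose carbonyl carbon is C5, and its ring neighbour C1 carries a methoxymethyl group. As drawn, from left to right, this step is a [1,5]-sigmatropic shift of an acyl group around a cyclopentadiene ring. The reactant has a ring of five carbons, in which C8 is the one saturated member. The two carbon-carbon double bonds of that ring are C1-C7 and C6-C4, and the single bond C7-C6 joins them. C8 has four carbon neighbours: C1 and C4 in the ring, the methyl carbon and the ester carbon C5. It is also the stereocentre of the reactant as drawn. C7, C6 and C4 each bear one hydrogen, and C1 bears no hydrogen. At C5 stand a carbonyl oxygen and a methoxy group, and both remain there on each side of the arrow. The methoxymethyl group has a methylene carbon on C1 and keeps that attachment throughout. C5-C8 breaks and C5-C1 forms. C1-C7 drops to a single bond, and C6-C4 drops to a single bond. C8-C4 rises to a double bond, and C7-C6 rises to a double bond. No hydrogen changes its atom. In the product, C1 is the saturated ring carbon and the stereocentre, bearing the ester and the methoxymethyl group, and C8 keeps the methyl group as its one substituent. The geometries come from B3LYP-D3(BJ)/def2-SVP; the barriers, electronic energies in the gas phase, count from the reactant at its lowest located minimum. The barrier of this step: 27.9 kcal/mol at B3LYP/def2-SVP; 29.4 kcal/mol at B3LYP-D3(BJ)/def2-SVP; the move, +1.5 kcal/mol. Of its class 136 steps are computed alike: for them that move has a median of +0.4 kcal/mol, and eight of ten lie between -0.3 kcal/mol and +1.2 kcal/mol: this step lies over the upper end of that span. A small median move, +0.4 kcal/mol: what counts on a next step of this class computed alike is the allowance, 0.8 kcal/mol around the barrier at B3LYP/def2-SVP with the median added: it held in eight of ten or more of these steps. This step's own sum, 28.3 kcal/mol, misses its barrier at B3LYP-D3(BJ)/def2-SVP by 1.1 kcal/mol: more than the allowance; taken as it is, the barrier at B3LYP/def2-SVP misses that at B3LYP-D3(BJ)/def2-SVP by 1.5 kcal/mol; this step is itself among the 136 steps counted.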